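A: Take the step as drawn: `C[C:7](=O)[O:6]/[C:3](C)=[CH:1]\[C:9](c1cccc(F)c1)=[O:5]>>C[C:7](=O)[O:5]/[C:9](c1cccc(F)c1)=[CH:1]\[C:3](C)=[O:6]`. On the left, C7 carries a methyl group and a doubly bonded oxygen of its own, and a single bond ties it to O6. O6 sits on C3, which also bears a methyl group and is double-bonded to C1. C1 holds one hydrogen and is joined to C9. C9 is a ketone carbon: it carries O5 as its carbonyl oxygen and a phenyl ring with a fluorine at the meta position.

B: And the right side?

A: The acetyl group stands on O5. C9 keeps its fluorinated ring, and C3 keeps its methyl group. The new bond is O5-C7, and O6-C7 breaks. C9-C1 rises to a double bond, C1-C3 drops to a single bond, C3-O6 rises to a double bond and O5-C9 drops to a single bond.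

B: What name does the step go by?

A: The step drawn here, read from left to right, is a 1,5-shift of an acyl group between the two oxygens of an enol ester of a 1,3-dicarbonyl compound.

B: C7 is the atom that travels between O5 and O6, so that is where to look. What do our numbers refer to?

A: Unless something else is named, an energy here is an electronic energy at B3LYP-D3(BJ)/def2-SVP in the gas phase, and a barrier is counted from the minimum at the reactant end of the path. Also, bond orders are Wiberg bond orders in the IAO basis.

B: Then walk the path from the reactant end. Look at C7 and its distances to O5 and to O6.

A: In the calculation, 3% into the stretch of the path in which the bonds change, the electronic energy at B3LYP-D3(BJ)/def2-SVP in the gas phase stands at 2.3 kcal/mol above the minimum at the reactant end of the path; O5-C7 is 2.35 Å long (bond order 0.06), O6-C7 is 1.41 Å long (0.90).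

B: Where does the transition state lie?

A: The transition state lies at 54% of the stretch of the path in which the bonds change, and judged by how far the bond changes have come, the transition state is central.

B: How high does it stand?

A: The climb comes out as a barrier of 12.0 kcal/mol in electronic energy above the minimum at the reactant end of the path at B3LYP-D3(BJ)/def2-SVP in the gas phase. Beside it stands a barrier of 13.8 kcal/mol in electronic energy above the minimum at the reactant end of the path at ωB97M-V/def2-TZVP//B3LYP-D3(BJ)/def2-SVP in the gas phase.

B: Do O5-C7 and O6-C7 change one after the other, or in one movement?

A: Along the path O6-C7 and O5-C7 change together. By the calculation, O5-C7 reaches half of its change at 54% of the stretch of the path in which the bonds change. For the other bond, O6-C7 reaches half of its change at 52% of that stretch.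

B: Stay on C7. Take the closing point of the stretch, with O5 and O6 in view.

A: Here, 98% into the stretch of the path in which the bonds change, the electronic energy at B3LYP-D3(BJ)/def2-SVP in the gas phase stands at 2.6 kcal/mol above the minimum at the reactant end of the path; O5-C7 is 1.42 Å long (bond order 0.89), O6-C7 is 2.37 Å long (0.06). At 98% of that stretch the path is not yet at its end: the energy there lies 2.3 kcal/mol above the minimum at the product end of the path. The step has a 0.3 kcal/mol reaction energy in electronic energy between the minima at the two ends of the path at B3LYP-D3(BJ)/def2-SVP in the gas phase.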